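Which bonds change in this step, and what sits at its reacting atoms? Drawn as `COC[C:1](=O)[O:8]/[CH:6]=[CH:5]\[CH:7]=[N:4]\C>>COC[C:1](=O)[N:4](C)/[CH:7]=[CH:5]\[CH:6]=[O:8]`, the step has a carbonyl carbon C1 that bears a methoxymethyl group and O8, and a nitrogen N4 that bears a methyl group and is double-bonded to C7. As drawn, from left to right, this step is a 1,5-shift of an acyl group from oxygen to nitrogen. The reactant is an enol ester: O8 links C1 to C6, C6 is double-bonded to C5, and C5 carries C7, the carbon of the imine. Each of C5, C6 and C7 bears one hydrogen. N4-C1 forms as the new bond at C1, and O8-C1 breaks. Along the chain, C6-O8 rises to a double bond, C5-C6 drops to a single bond, C7-C5 rises to a double bond and N4-C7 drops to a single bond. The product is an amide at N4 and an aldehyde at C6. Barriers are heights above the reactant at its lowest located minimum; nothing was optimised in a solvent model: the gas-phase geometries are kept, and the energy in such a model is computed on them as they are; every barrier here is an electronic energy at B3LYP-D3(BJ)/def2-SVP. For this step the calculation gives a barrier of 8.6 kcal/mol in the gas phase and of 8.5 kcal/mol in a conductor-like polarizable continuum model of toluene; the shift with the change of medium is -0.1 kcal/mol. In the class as counted, 155 steps, the barrier shifts by a median of -0.9 kcal/mol, in eight of ten steps by -1.5 kcal/mol to -0.2 kcal/mol; this step belongs to those counted and lies above that span. As for a further step of this class, the barrier in the conductor-like model of toluene is estimated as the one in the gas phase less 0.9 kcal/mol; the margin on that is 0.7 kcal/mol, the span's greatest distance from the median; the margin is on the shift alone, not on how true the continuum model is; the margin of this class is larger than half of its median shift (0.7 kcal/mol against 0.9 kcal/mol): in eight of ten counted steps the barrier shifts the same way, by -1.5 kcal/mol at one end and -0.2 kcal/mol at the other. Worked through for this step, 8.6 kcal/mol less 0.9 kcal/mol equals 7.7 kcal/mol, and the calculation in the conductor-like model of toluene has 8.5 kcal/mol, and that leaves 0.8 kcal/mol, outside the margin; had nothing been taken off, only 0.1 kcal/mol would lie between the two: this step is served better without the rule.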